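The forecaster thought of a six-centre group transfer on seeing `C[CH2:7][C:2](C)(C)[NH2:4].N=[C:6]=[CH2:5]>>[H]/N=[C:6](/[CH3:5])[CH2:7]C.C[C:2](C)=[NH:4]`. Partner A is `C[CH2:7][C:2](C)(C)[NH2:4]`, which bears C2, N4, C7 and H4, and partner B is `[CH2:5]=[C:6]=N`, which bears C5 and C6. In partner A, C2 carries two methyl groups, the amine nitrogen N4 and the ethyl group through C7, and H4 sits on N4. Partner B is a short cumulated chain, with C6 in the middle, double-bonded to the methylene end C5 and to its nitrogen. Two bonds must form, C5-H4 and C7-C6. Two must break, N4-H4 and C7-C2. The bond C2-N4 rises to a double bond and C5-C6 drops to a single bond. The ethyl group travels from C2 to C6 by way of its carbon C7. In the same step H4 travels from N4 to C5.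

The forecaster judged C6 to be strongly electrophilic. It reasoned that C5 would readily take up a hydrogen. It thought the two methyl groups on C2 would help the new imine along during the cleavage. The forecaster reasoned that carrying a saturated alkyl group through a cycle should be costly, since C7 would have to bond to two partners at once with poorer overlap than in a hydrogen shift. The forecaster inferred a figure for the barrier from that cost. The forecaster expected C7-C2 to be stretched past a normal single bond at the transition state yet not fully severed. The forecaster expected N4-H4 to be lengthened with H4 partway to C5. The forecaster reasoned that a nearly thermoneutral balance and synchronous bond changes should place the transition state about midway along the path.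

Now the calculation. Energies are given in electronic energy at ωB97M-V/def2-TZVP//B3LYP-D3(BJ)/def2-SVP in the gas phase, unless something else is named, and a barrier is counted from the separated molecules. For the overall change, the calculation gives a reaction energy in electronic energy between the separate, relaxed molecules of the two sides at ωB97M-V/def2-TZVP//B3LYP-D3(BJ)/def2-SVP in the gas phase that comes to -17.5 kcal/mol. At this level the reaction lies further downhill than the nearly thermoneutral balance that the forecaster expected. The reshaping bill for the climb comes in two parts. The electronic distortion energy of partner A at B3LYP-D3(BJ)/def2-SVP in the gas phase, 70.0 kcal/mol, is larger than that of partner B, 20.7 kcal/mol. The two bent molecules then meet, and the 70.0 kcal/mol of electronic energy to distort partner A, the 20.7 kcal/mol of electronic energy to distort partner B and the electronic interaction energy of -23.7 kcal/mol between them add up to the barrier of 67.0 kcal/mol in electronic energy above the separated molecules at B3LYP-D3(BJ)/def2-SVP in the gas phase. The step as a whole has a barrier in electronic energy above the separated molecules at ωB97M-V/def2-TZVP//B3LYP-D3(BJ)/def2-SVP in the gas phase that comes to 79.3 kcal/mol. The blind forecast of 45.0 kcal/mol for the barrier in electronic energy above the separated molecules at ωB97M-V/def2-TZVP//B3LYP-D3(BJ)/def2-SVP in the gas phase came out 34.3 kcal/mol too low.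

The geometry comes next, with the bonds that have to go. The calculation places N4-H4 at 1.02 Å at the reactant end of the path, then N4-H4 at 1.05 Å at the transition state. The forecast of 1.30 Å for N4-H4 came out 0.25 Å too long. On the carbon skeleton, the optimised structure has C7-C2 at 1.55 Å at the reactant end of the path, then C7-C2 at 2.41 Å at the transition state. The forecast of 2.15 Å for C7-C2 came out 0.26 Å too short. Hydrogen H4 has C5 as its target, and the path shows C5-H4 at 1.93 Å, then C5-H4 at 1.10 Å at the product end of the path. Carbon C7 has C6 as its target, with C7-C6 at 2.10 Å at the transition state, then C7-C6 at 1.52 Å at the product end of the path. The saddle point has a single imaginary frequency of 612i cm-1.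

How far each bond has come needs a common yardstick, and here charges are IAO charges and bond orders are Wiberg bond orders in the IAO basis, at B3LYP-D3(BJ)/def2-SVP. The two bonds of the travelling hydrogen show a bond order of 0.78 for N4-H4 at the transition state and a bond order of 0.11 for C5-H4. The two bonds of the travelling carbon show a bond order of 0.34 for C7-C2 and a bond order of 0.42 for C7-C6. The two bonds that change only in order show a bond order of 1.37 for C2-N4 and a bond order of 1.54 for C5-C6. N4-H4 has covered 15% of the way to its product bond order, and C5-H4 has covered 10% of the way to its product bond order. C7-C2 has covered 65% of the way to its product bond order, and C7-C6 has covered 42% of the way to its product bond order. The bond changes are less synchronous than the forecaster expected, with the travelling carbon ahead of the travelling hydrogen. On average the four forming and breaking bonds stand at 33% of their change in bond order. As for its place on the path, the blind forecast that the transition state would be central does not hold: the saddle point is early.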